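`COC(=O)C[C:1]1=[CH:6][C@H:4](C)[O:3][C:5](=O)[CH2:8]1`

A: C4 in `COC(=O)C[C:1]1=[CH:6][C@H:4](C)[O:3][C:5](=O)[CH2:8]1` carries a methyl group and a hydrogen, and C1 carries a methylene that leads on to a methyl ester group.

B: And the other ring atoms?

A: C6 bears one hydrogen and shares a double bond with C1. C8 is a methylene between C1 and the carbonyl carbon C5, and O3 links C5 to C4. The ring has six atoms.

B: Where does it go?

A: The step as drawn is `COC(=O)C[C:1]1=[CH:6][C@H:4](C)[O:3][C:5](=O)[CH2:8]1>>COC(=O)C[C:1](/[CH:6]=[CH:4]/C)=[CH2:8].O=[C:5]=[O:3]`.

B: Which bonds change?

A: C8-C5 breaks and C4-O3 breaks. C8-C1 rises to a double bond, C6-C4 rises to a double bond, and O3-C5 rises to a double bond. C1-C6 drops to a single bond.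

A: The step drawn here, read from left to right, is a retro-hetero-Diels-Alder loss of carbon dioxide from a 3,6-dihydro-2-pyranone to a diene.

B: Where do the geometries come from?

A: The saddle point and the minima on both sides were optimised at B3LYP-D3(BJ)/def2-SVP. Every other level is a single point on those geometries: PBE0-D3(BJ)/def2-TZVP, ωB97X-D/def2-SVP and ωB97X-D/def2-TZVP.

B: Then two questions are open. How high is the barrier at each of these levels? And how far does each number stand from the one at the geometry's own level?

A: Let me fix the convention. Barriers are counted from the reactant at its lowest located minimum; unless something else is named they are given in electronic energy, in the gas phase, at B3LYP-D3(BJ)/def2-SVP. On that footing the calculation gives a barrier of 33.0 kcal/mol in electronic energy above the reactant at its lowest located minimum at B3LYP-D3(BJ)/def2-SVP in the gas phase.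

B: And the first single point?

A: That one comes to a barrier of 36.8 kcal/mol in electronic energy above the reactant at its lowest located minimum at PBE0-D3(BJ)/def2-TZVP//B3LYP-D3(BJ)/def2-SVP in the gas phase.

B: The last two share a name and differ in basis set, correct?

A: They do. One of them gives a barrier of 41.1 kcal/mol in electronic energy above the reactant at its lowest located minimum at ωB97X-D/def2-SVP//B3LYP-D3(BJ)/def2-SVP in the gas phase. The other gives a barrier of 38.9 kcal/mol in electronic energy above the reactant at its lowest located minimum at ωB97X-D/def2-TZVP//B3LYP-D3(BJ)/def2-SVP in the gas phase.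

B: Now the two sides as separate molecules: what lies between them?

A: The step carries a 3.6 kcal/mol reaction energy in electronic energy between the separate, relaxed molecules of the two sides at B3LYP-D3(BJ)/def2-SVP in the gas phase. Beside it stands a 5.8 kcal/mol reaction energy in electronic energy between the separate, relaxed molecules of the two sides at PBE0-D3(BJ)/def2-TZVP//B3LYP-D3(BJ)/def2-SVP in the gas phase. The pair with one name brings a 7.8 kcal/mol reaction energy in electronic energy between the separate, relaxed molecules of the two sides at ωB97X-D/def2-SVP//B3LYP-D3(BJ)/def2-SVP in the gas phase and a 1.7 kcal/mol reaction energy in electronic energy between the separate, relaxed molecules of the two sides at ωB97X-D/def2-TZVP//B3LYP-D3(BJ)/def2-SVP in the gas phase.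

B: Back to the barrier, then. What separates each single point from the geometry's own level?

A: I will keep the same order. Going from B3LYP-D3(BJ)/def2-SVP to PBE0-D3(BJ)/def2-TZVP//B3LYP-D3(BJ)/def2-SVP, in electronic energy in the gas phase, raises the barrier, counted from the reactant at its lowest located minimum, by 3.9 kcal/mol.

B: And the pair with one name?

A: Going from B3LYP-D3(BJ)/def2-SVP to ωB97X-D/def2-SVP//B3LYP-D3(BJ)/def2-SVP, in electronic energy in the gas phase, raises the barrier, counted from the reactant at its lowest located minimum, by 8.2 kcal/mol. Going from B3LYP-D3(BJ)/def2-SVP to ωB97X-D/def2-TZVP//B3LYP-D3(BJ)/def2-SVP, in electronic energy in the gas phase, raises the barrier, counted from the reactant at its lowest located minimum, by 5.9 kcal/mol.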